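`CS(=O)(=O)[C:2]([CH:8]=[CH2:9])=[CH2:6].c1cc(C[CH:3]=[O:1])co1`

The forecaster thought first of a diene with a methanesulfonyl group at its internal carbon C2 and of an aldehyde carbon-oxygen double bond as its partner. The step in question is `CS(=O)(=O)[C:2]([CH:8]=[CH2:9])=[CH2:6].c1cc(C[CH:3]=[O:1])co1>>CS(=O)(=O)[C:2]1=[CH:8][CH2:9][O:1][C@@H:3](Cc2ccoc2)[CH2:6]1`. As drawn, from left to right, this step is a hetero-Diels-Alder reaction of a diene with a heterodienophile. Partner A is `[CH2:9]=[CH:8][C:2](=[CH2:6])S(C)(=O)=O`, which bears C2, C6, C8 and C9, and partner B is `[O:1]=[CH:3]Cc1ccoc1`, which bears O1 and C3.

In the drawing, C2 carries the methanesulfonyl group, the methylene carbon C6 and the vinyl arm made of C8 and C9. Two bonds form: C6-C3 between the methylene carbon C6 and the aldehyde carbon C3, and C9-O1 between the vinyl terminus C9 and the aldehyde oxygen. The two new bonds close a six-membered ring that holds O1 and carries the furylmethyl group on C3. In the same step C3-O1 drops to a single bond, C6-C2 and C8-C9 drop to single bonds, and C2-C8 rises to a double bond. Three questions arise from the drawing: how high the barrier stands, how long the two new bonds are at the transition state, and where on the path that transition state lies.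

The forecaster reasoned that the aldehyde would be a poor electron donor and that its carbonyl pi bond would be strong. The forecaster judged that these two features would decide the height of the barrier. The forecaster argued that C9-O1 should be the more advanced bond because the oxygen lone pair could engage the most electrophilic end of the conjugated diene, but mistook the unsubstituted vinyl terminus for that end, which is in fact C6, beta to the sulfonyl group. C6-C3 was expected to stay longer because the electrophilic aldehyde carbon C3 would be approaching a carbon also depleted by the adjacent sulfonyl group. The forecaster concluded that the transition state would be central, with one bond moderately formed and the other barely begun.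

Each of those questions now goes to the calculation, beginning with the geometry of the saddle point. The calculation locates an endo transition state, in which the reacting atoms form a ring of six atoms, with a single imaginary frequency of 570i cm-1. The carbon-carbon contact is the place to begin. The optimised structure has C6-C3 measuring 2.10 Å at the transition state, to be set beside C6-C3 measuring 1.54 Å at the product end of the path. The blind forecast of 2.35 Å for C6-C3 at the transition state is 0.25 Å longer than the calculated value. The contact at the oxygen end shows C9-O1 measuring 1.94 Å and C9-O1 measuring 1.41 Å at the product end of the path. The blind forecast of 2.00 Å for C9-O1 at the transition state is 0.06 Å longer than the calculated value and counts as a hit. The motion over the saddle point involves both contacts. C6-C3 makes up 56% of the stretching of the two forming bonds in the imaginary mode, and C9-O1 makes up 44% of the stretching of the two forming bonds in the imaginary mode.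

Bond orders are Wiberg bond orders in the IAO basis and charges are IAO charges, at B3LYP-D3(BJ)/def2-SVP. How far have the two forming bonds come? The bond order of C6-C3 at the transition state, 0.43, and that of C9-O1, 0.42, are about the same. Within partner A the structure has a C2-C8 bond order of 1.41 at the transition state, a C6-C2 bond order of 1.41 and a C8-C9 bond order of 1.42. On the carbonyl of partner B it has a C3-O1 bond order of 1.43. C6-C3 stands at 44% of its change in bond order, and C9-O1 stands at 42% of its change in bond order. The two forming bonds have made 43% of their change in bond order on average. The saddle point carries a synchronicity of 0.98 at the transition state. C6-C3 and C9-O1 are about equally far along at the transition state, and along the path C6-C3 and C9-O1 change together. The two bonds are thus more evenly advanced than in the blind forecast, which had C9-O1 ahead and C6-C3 barely begun. The path has a single stage. The blind forecast that the transition state would be central holds: the saddle point is central.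

Energies come next. Unless something else is named, barriers are counted from the separated molecules and given in electronic energy, in the gas phase, at ωB97M-V/def2-TZVP//B3LYP-D3(BJ)/def2-SVP. Partner A has the HOMO of partner A at -7.4 eV at B3LYP-D3(BJ)/def2-SVP and the LUMO of partner A at -1.8 eV at B3LYP-D3(BJ)/def2-SVP. Partner B has the HOMO of partner B at -6.6 eV at B3LYP-D3(BJ)/def2-SVP and the LUMO of partner B at -0.9 eV at B3LYP-D3(BJ)/def2-SVP. The gap from the HOMO of partner B to the LUMO of partner A at B3LYP-D3(BJ)/def2-SVP, 4.8 eV, is smaller than the gap from the HOMO of partner A to the LUMO of partner B at B3LYP-D3(BJ)/def2-SVP, 6.4 eV. Between the two molecules, partner A has given up 0.11 e of charge at the transition state, and partner B has taken up 0.11 e of charge at the transition state.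

The cost of reaching the saddle point falls on both partners. The electronic distortion energy of partner B at B3LYP-D3(BJ)/def2-SVP in the gas phase, 13.6 kcal/mol, is smaller than that of partner A, 27.8 kcal/mol. The 27.8 kcal/mol of electronic energy to distort partner A, the 13.6 kcal/mol of electronic energy to distort partner B and the electronic interaction energy of -27.1 kcal/mol between them add up to the barrier of 14.3 kcal/mol in electronic energy above the separated molecules at B3LYP-D3(BJ)/def2-SVP in the gas phase. For the step as a whole, the calculation arrives at a reaction energy of -32.1 kcal/mol between the separate, relaxed molecules of the two sides, in electronic energy at ωB97M-V/def2-TZVP//B3LYP-D3(BJ)/def2-SVP in the gas phase. The step faces a barrier that comes to 22.6 kcal/mol above the separated molecules, in electronic energy at ωB97M-V/def2-TZVP//B3LYP-D3(BJ)/def2-SVP in the gas phase. The blind forecast of 26.0 kcal/mol for the barrier in electronic energy above the separated molecules at ωB97M-V/def2-TZVP//B3LYP-D3(BJ)/def2-SVP in the gas phase lies 3.4 kcal/mol over the calculated value.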